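`CC/[CH:6]=[N+:9](/C)[O-:4].C[C:7](C=O)=[CH2:8]>>CC[C@H:6]1[N:9](C)[O:4][CH2:8][C@@:7]1(C)C=O`

`C=C/[CH:6]=[N+:9](/C)[O-:4].C[C:7](C=O)=[CH2:8]>>C=C[C@H:6]1[N:9](C)[O:4][CH2:8][C@@:7]1(C)C=O`

Taken from left to right as drawn, each of the two reactions is a 1,3-dipolar cycloaddition of a nitrone to an alkene.

The single change between the two structures is the group on C6: an ethyl group in the ethyl member, a vinyl group in the vinyl member. On the left-hand side of each reaction stand two separate molecules. One is the nitrone, in which C6 is double-bonded to N9, and N9, with a formal positive charge, carries O4, with a formal negative charge. The other is the alkene with the double bond C7-C8, whose C7 bears a methyl and a formyl group and whose C8 is a methylene end. On the right-hand side of each reaction stands one molecule, a five-membered ring running C6, N9, O4, C8, C7 and back to C6, with no formal charges. Two bonds are new in both members: C6-C7 forms and O4-C8 forms. C6-N9 drops to a single bond, and C7-C8 drops to a single bond. The changed group sits directly on C6, an atom whose bonds change, on each side of the reaction: on the left-hand side at the carbon end of the C6-N9 double bond, on the right-hand side at the ring carbon joined to C7 and N9.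

Both reaction energies are defined alike: the difference between the separate, relaxed molecules of the two sides, with the left-hand side subtracted; the four numbers rest on the structures optimised in the gas phase; lower means further towards the negative; at 1.0 kcal/mol or less apart, two reaction energies are too close to call; neither the kind of energy nor the level changes: each number is an electronic reaction energy at B3LYP-D3(BJ)/def2-SVP.

In the gas phase, -21.2 kcal/mol is computed as the reaction energy of the ethyl member, -16.5 kcal/mol as that of the vinyl member: a difference of 4.7 kcal/mol, and the ethyl member lies lower.

For the reaction energy in a conductor-like polarizable continuum model of acetonitrile the calculation returns -17.6 kcal/mol for the ethyl member and -12.5 kcal/mol for the vinyl member; the two differ by 5.1 kcal/mol, with the ethyl member the lower.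

The difference, the vinyl member's reaction energy less the ethyl member's, is what a formal exchange would cost or give: the vinyl member's reaction forwards together with the ethyl member's backwards.

The ethyl member's reaction energy shifts by +3.6 kcal/mol between the gas phase and the conductor-like model of acetonitrile; the vinyl member's shifts by +4.0 kcal/mol; that takes the difference from +4.7 kcal/mol to +5.1 kcal/mol: a change of 0.4 kcal/mol.

For 542 counted pairs from 654 reactions of the class, by size, reaction energies shift by 4.0 kcal/mol in the median and differences change by 0.7 kcal/mol; eight in ten differences change by no more than 1.4 kcal/mol; for the 389 pairs that can be ranked in the gas phase, the ranking in the conductor-like model of acetonitrile is the same in 333, reversed in none and too close to call in 56; the pairs counted for the class include this pair.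

Given a further pair from this class, no correction is applied: the difference in the gas phase is taken over in the conductor-like model of acetonitrile, and eight times out of ten that misses by 1.4 kcal/mol or less; of the 389 ranked pairs the ranking survives in 333; single reaction energies are shifted at least twice as much, 4.0 kcal/mol against 0.7 kcal/mol in the median; whether the continuum model is right in itself, these counts do not say.

Held against that rule, this pair's difference changes by 0.4 kcal/mol, within the rule's 1.4 kcal/mol; the ranking is the same both times: the ethyl member lies lower in the gas phase and in the conductor-like model of acetonitrile.

How often such an estimate holds was counted on some computed cases of the class; for further cases it may hold less often.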